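`[C-:9]#[O+:3].[H]/N=[CH:6]/[C:5](=O)NC`

On seeing the two structures, the forecaster pictured an insertion: the carbon of carbon monoxide should push into the single bond between the imine carbon C6 and the amide carbonyl carbon C5. Partner A is `[C-:9]#[O+:3]`, which bears O3 and C9, and partner B is `[H]/N=[CH:6]/[C:5](=O)NC`, which bears C5 and C6. In the drawn product C9 is bonded to both C5 and C6 and carries O3, so the imine group stays on C6 and the amide group stays on C5. Two bonds form, C5-C9 and C9-C6, and C5-C6 breaks.

The forecaster reasoned that nothing cheap would drive this step. It reasoned that carbon monoxide would be a weak nucleophile through its carbon lone pair, and that C5-C6 would be a strong bond, reinforced by conjugation between the imine and the amide. The forecaster pictured three carbons in a triangle at the transition state, an awkward geometry for a closed-shell process. The forecaster expected all of this to show up in the barrier.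

The forecaster reasoned that the amide carbonyl would make C5 the more electrophilic site (probably a mistake, as an acyl-substituted imine carbon such as C6 is usually more electrophilic than an amide carbon), so the lone pair on C9 should reach C5 ahead of C6. The bond from C9 to C6, the less electron-poor carbon in the forecaster's view, was expected to lag and to be the longer of the two new bonds at the transition state. The forecaster mistakenly held that both nitrogens would donate into their neighbouring pi systems, when only the amide nitrogen does, and argued that this donation would resist the breaking of C5-C6 and push the transition state toward the product side. The forecaster concluded that the transition state would be central. It reasoned that bond making would be advanced and that C5-C6 would be stretched, while the new carbon-oxygen double bond would still be unfinished.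

Any chemist wants the price of a step early on. The level is ωB97M-V/def2-TZVP//B3LYP-D3(BJ)/def2-SVP in the gas phase and the energies are given in electronic energy, unless something else is named; a barrier is counted from the complex of the two partners. Start with the balance of the whole step, where the calculation gives a 2.0 kcal/mol reaction energy in electronic energy between the minima at the two ends of the path at ωB97M-V/def2-TZVP//B3LYP-D3(BJ)/def2-SVP in the gas phase. Where the energy goes at the top of the climb is the next question. The electronic distortion energy of partner B at B3LYP-D3(BJ)/def2-SVP in the gas phase, 54.1 kcal/mol, is larger than that of partner A, 1.2 kcal/mol. The 1.2 kcal/mol of electronic energy to distort partner A, the 54.1 kcal/mol of electronic energy to distort partner B and the electronic interaction energy of 17.7 kcal/mol between them add up to the barrier of 73.0 kcal/mol in electronic energy above the separated molecules at B3LYP-D3(BJ)/def2-SVP in the gas phase. The headline figure from the calculation for this step is a 74.9 kcal/mol barrier in electronic energy above the complex of the two partners at ωB97M-V/def2-TZVP//B3LYP-D3(BJ)/def2-SVP in the gas phase. The blind forecast of 55.0 kcal/mol for the barrier in electronic energy above the complex of the two partners at ωB97M-V/def2-TZVP//B3LYP-D3(BJ)/def2-SVP in the gas phase came out 19.9 kcal/mol too low.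

Now for the structure at the top of that climb. The optimised geometry has a C5-C9 distance of 1.49 Å at the transition state. The forecast of 1.95 Å for C5-C9 came out 0.46 Å too long. For the other new bond, the same structure has a C9-C6 distance of 2.09 Å. The forecast of 2.10 Å for C9-C6 came out 0.01 Å too long, which counts as a hit. The bond being given up starts from a C5-C6 distance of 1.51 Å at the reactant end of the path and stands at a C5-C6 distance of 1.95 Å at the transition state. For comparison, the finished molecule has a C5-C9 distance of 1.54 Å at the product end of the path and a C9-C6 distance of 1.50 Å.

Lengths are one measure, and bonding is the other. The charges are IAO charges and the bond orders are of Wiberg's kind, in the IAO basis, at B3LYP-D3(BJ)/def2-SVP. The saddle point carries a C5-C9 bond order of 0.93 at the transition state, a C9-C6 bond order of 0.33 and a C5-C6 bond order of 0.37. On the oxygen side stands a C9-O3 bond order of 2.13. Set against the two ends of the path, C5-C9 stands at 106% of its change in bond order, C9-C6 stands at 34% of its change in bond order and C5-C6 stands at 62% of its change in bond order. The path has a single stage, and along the path C9-C6 lags behind C5-C9. On average the three forming and breaking bonds stand at 67% of their change in bond order at the transition state. The blind forecast that the transition state would be central does not hold: this is a late transition state.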